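Notes to self, reactant end of the path: both partners are intact, each bond as drawn. One partner is `O=c1o[cH:1][cH:7][c:5](C(F)(F)F)[cH:4]1`, a six-membered ring. Walk round it from the ring oxygen: C1 carries a hydrogen, C7 carries a hydrogen, C5 carries a trifluoromethyl group, C4 carries a hydrogen and is joined to the carbonyl carbon, and the carbonyl carbon closes the ring back onto the oxygen. The other partner is `FC(F)(F)[C:3]#[CH:6]`. Its triple bond joins C3, which carries the second trifluoromethyl group, to C6, which carries a hydrogen.

The whole step as drawn is `O=c1o[cH:1][cH:7][c:5](C(F)(F)F)[cH:4]1.FC(F)(F)[C:3]#[CH:6]>>O=C1O[C@H:1]2[CH:7]=[C:5](C(F)(F)F)[C@@H:4]1[CH:6]=[C:3]2C(F)(F)F`. As drawn, from left to right, this step is a Diels-Alder reaction of a 2-pyrone with an alkyne.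

Now read the two sides against each other. C4-C6 forms, and C1-C3 forms. C7-C1 and C4-C5 each drop to a single bond, and C5-C7 rises to a double bond. C6-C3, a triple bond on the left, is drawn double on the right. On the right, C1 and C4 are bridgeheads, each with one hydrogen. Three bridges of two atoms join them: the ring oxygen with the carbonyl carbon, C7 with C5, and C3 with C6.

Conventions for these notes: unless something else is named, an energy here is an electronic energy at B3LYP-D3(BJ)/def2-SVP in the gas phase, and a barrier is counted from the complex of the two partners, and the bond orders are of Wiberg's kind, in the IAO basis.

In the calculation, the atoms to watch are C4 facing C6 and C1 facing C3: at 25% of the stretch of the path in which the bonds change the electronic energy at B3LYP-D3(BJ)/def2-SVP in the gas phase is 18.8 kcal/mol above the complex of the two partners, with C4-C6 at 2.42 Å (bond order 0.15), C1-C3 at 2.42 Å (0.14).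

Where does the transition state lie? The transition state comes at 41% of the stretch of the path in which the bonds change. The calculation places the top of the path at a barrier in electronic energy above the complex of the two partners at B3LYP-D3(BJ)/def2-SVP in the gas phase that comes to 21.6 kcal/mol. Beside it stands a barrier in electronic energy above the complex of the two partners at ωB97M-V/def2-TZVP//B3LYP-D3(BJ)/def2-SVP in the gas phase that comes to 24.0 kcal/mol.

How far have the bond changes come at that saddle point? Judged by how far the bond changes have come at the transition state, 31% on average (under 40% early, over 60% late), the transition state is early; the per cent of the stretch says where it lies on the way, which is another measure.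

Do C4-C6 and C1-C3 change together, or one after the other? Along the path C4-C6 and C1-C3 change together. The path runs in one stage.

Now the same pair of bonds again, C4-C6 and C1-C3: at 76% of the stretch of the path in which the bonds change the electronic energy at B3LYP-D3(BJ)/def2-SVP in the gas phase is 0.7 kcal/mol below the complex of the two partners, with C4-C6 at 1.87 Å (bond order 0.78), C1-C3 at 1.85 Å (0.77). At 76% of that stretch the path is not yet at its end: the energy there lies 37.5 kcal/mol above the minimum at the product end of the path. The step as a whole comes with a -38.2 kcal/mol reaction energy in electronic energy between the minima at the two ends of the path at B3LYP-D3(BJ)/def2-SVP in the gas phase.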